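Look at the groups around the reacting atoms in `O=CC[Se:8]CC=O.CC(C)[C:3](=[O:6])[O:5][OH:4]>>O=CC[Se:8](CC=O)=[O:4].CC(C)[C:3]([OH:6])=[O:5]`. On the left you have Se8, which carries two methylene carbons, and each of those bears a formyl group. Its partner has an isopropyl group on C3. That carbon is double-bonded to O6 and single-bonded to O5, and O5 is joined to O4, which carries H4.

What has to change? Look at the right-hand side and you can read it off. Se8-O4 forms and O4-O5 breaks. O4-H4 breaks as well, and H4-O6 forms. In the same step C3-O6 drops to a single bond and O5-C3 rises to a double bond. So two bonds form and two break, and O4 has moved from the peroxide chain to the selenium. As drawn, from left to right, this step is an oxidation of a selenide to the selenoxide by a peracid.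

Where does the geometry come from? The saddle point and the minima on both sides were optimised at B3LYP-D3(BJ)/def2-SVP, and every other level in this case is a single point on those geometries. So here are your open questions. How high is the barrier at each level, and how far apart do the levels put it? What follows is electronic energy at B3LYP-D3(BJ)/def2-SVP in the gas phase, with each barrier counted from the separated molecules, wherever nothing else is named.

Take the shifts before the barriers. What does a change to the larger basis set do, with the hybrid kept as it is? With B3LYP-D3(BJ)/def2-SVP as the reference, B3LYP-D3(BJ)/def2-TZVP//B3LYP-D3(BJ)/def2-SVP gives a barrier, counted from the separated molecules, that is 1.6 kcal/mol higher, in electronic energy in the gas phase. And what about a change of both functional and basis set? With B3LYP-D3(BJ)/def2-SVP as the reference, PBE0-D3(BJ)/def2-TZVP//B3LYP-D3(BJ)/def2-SVP gives a barrier, counted from the separated molecules, that is 5.4 kcal/mol higher, in electronic energy in the gas phase.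

Now for the barriers themselves, in that order of levels. You start where the geometries were made, and there the step has a 6.4 kcal/mol barrier at B3LYP-D3(BJ)/def2-SVP in the gas phase, in electronic energy, above the separated molecules. The first single point brings an 8.0 kcal/mol barrier at B3LYP-D3(BJ)/def2-TZVP//B3LYP-D3(BJ)/def2-SVP in the gas phase, in electronic energy, above the separated molecules. The second single point brings an 11.8 kcal/mol barrier at PBE0-D3(BJ)/def2-TZVP//B3LYP-D3(BJ)/def2-SVP in the gas phase, in electronic energy, above the separated molecules.

What about the two ends of the step, the selenoxide and the acid set against the starting pair? At the level of the geometries you get a reaction energy of -19.5 kcal/mol at B3LYP-D3(BJ)/def2-SVP in the gas phase, in electronic energy, between the separate, relaxed molecules of the two sides. The first single point brings a reaction energy of -25.7 kcal/mol at B3LYP-D3(BJ)/def2-TZVP//B3LYP-D3(BJ)/def2-SVP in the gas phase, in electronic energy, between the separate, relaxed molecules of the two sides. The second brings a reaction energy of -25.1 kcal/mol at PBE0-D3(BJ)/def2-TZVP//B3LYP-D3(BJ)/def2-SVP in the gas phase, in electronic energy, between the separate, relaxed molecules of the two sides.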